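Which bonds are made and broken in `CCC[C:2]#[N+:8][N-:6][C:4](C)=[CH2:5]>>CCC[C:2]1=[N:8][N:6]=[C:4](C)[CH2:5]1`, and what stands on each side?

As drawn, from left to right, this step is a 1,5-electrocyclisation of an N-vinyl nitrile imine.

C2-C5 is the one bond to be made, joining two carbon atoms that stand apart in the reactant, and no pair of joined atoms comes apart entirely. C2-N8, a triple bond in the reactant, becomes a double bond. C4-C5 drops to a single bond, and N6-C4 rises to a double bond. The reactant is an open chain that carries two formal charges: N8 is positive and N6, its neighbour, is negative. At one end of this chain stands C2, which carries a propyl group. At the other end stands the vinyl unit, in which C4 carries a methyl group and C5 is a methylene end with two hydrogens. The product is a neutral five-membered ring that holds two neighbouring nitrogen atoms and one methylene group, and it has no formal charges.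

The two reaction energies told here are taken between the reactant and the product, each at its lowest located minimum, as the product side's energy less the reactant side's; everything here is at B3LYP-D3(BJ)/def2-SVP in the gas phase, the geometries and harmonic frequencies too; in this class one molecule becomes another. This step has an electronic reaction energy of -38.9 kcal/mol; with zero-point energy it stands at -37.7 kcal/mol: a correction of +1.2 kcal/mol. Every vibration keeps some energy even at absolute zero, its zero-point energy; no molecule is gained or lost here, so the correction reflects stiffer or softer vibrations, not more or fewer of them. Leaving the class aside and counting all 14,077 computed steps in which one molecule becomes another, none larger than 26 non-hydrogen atoms, the corrections have their median at 0.0 kcal/mol; -0.9 kcal/mol to +1.8 kcal/mol holds four in five; for any such step of a class not counted here the electronic reaction energy stands as the estimate; margin 1.8 kcal/mol. Narrowed to this class (133 counted steps) the median correction is +1.5 kcal/mol and four in five fall between +1.2 kcal/mol and +1.7 kcal/mol; this step's own correction lies at the lower end of that range. The finer rule puts the reaction energy with zero-point energy of a further step of the class at its electronic reaction energy plus 1.5 kcal/mol, margin 0.3 kcal/mol, that range's farthest reach from its median; such a margin covers the correction alone and says nothing of how accurate either reaction energy is. On this step the coarser rule adds nothing: -38.9 kcal/mol against -37.7 kcal/mol computed, 1.2 kcal/mol apart, inside the coarser rule's margin of 1.8 kcal/mol. By the class's rule the estimate is -38.9 kcal/mol plus 1.5 kcal/mol, or -37.4 kcal/mol: a gap of 0.3 kcal/mol to the computed -37.7 kcal/mol, inside that rule's margin of 0.3 kcal/mol; the nearer estimate is the class's. B3LYP-D3(BJ)/def2-SVP puts this step's electronic reaction energy too high: on the same geometries ωB97M-V/def2-TZVP gives -49.5 kcal/mol.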